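Let us put the step on the board: `CC[C@@H:8]1[CH:2]=[N:1][CH2:6]1>>CC/[CH:8]=[CH:2]/[N:1]=[CH2:6]`. C8-C6 breaks. C8-C2 rises to a double bond, N1-C6 rises to a double bond, and C2-N1 drops to a single bond. No bond forms between atoms that stand apart in the reactant. As drawn, the atoms C8, C2, N1 and C6 make a four-membered ring, and C8 carries the ethyl group. On the right, the same four atoms make an open chain running from C8 through C2 and N1 to C6, with two double bonds in it.

As drawn, from left to right, this step is a four-electron ring opening of a 1-azetine.

The saddle point and the minima on both sides are optimised at B3LYP-D3(BJ)/def2-SVP in gas phase, and every other level we write down is a single point on those geometries. So we have three questions on the board. How high is the saddle point? What number does each of the other levels give for it? And what does each level say about the two ends of the step?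

Unless something else is named, an energy here is an electronic energy at B3LYP-D3(BJ)/def2-SVP in the gas phase, and a barrier is counted from the reactant at its lowest located minimum. We start with the climb to the saddle point, which comes out as a 32.9 kcal/mol barrier in electronic energy above the reactant at its lowest located minimum at B3LYP-D3(BJ)/def2-SVP in the gas phase. Our first single point removes the dispersion term and gives a 32.6 kcal/mol barrier in electronic energy above the reactant at its lowest located minimum at B3LYP/def2-SVP//B3LYP-D3(BJ)/def2-SVP in the gas phase. Next we swap the basis set and keep the dispersion term, which gives a 33.5 kcal/mol barrier in electronic energy above the reactant at its lowest located minimum at B3LYP-D3(BJ)/6-31G(d)//B3LYP-D3(BJ)/def2-SVP in the gas phase. A second functional on the original basis set gives a 35.8 kcal/mol barrier in electronic energy above the reactant at its lowest located minimum at PBE0-D3(BJ)/def2-SVP//B3LYP-D3(BJ)/def2-SVP in the gas phase. The last single point swaps functional and basis set at once and gives a 35.5 kcal/mol barrier in electronic energy above the reactant at its lowest located minimum at M06-2X/6-311+G(d,p)//B3LYP-D3(BJ)/def2-SVP in the gas phase.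

Now the two ends of the step, in the same order. We begin with a -9.6 kcal/mol reaction energy in electronic energy between the separate, relaxed molecules of the two sides at B3LYP-D3(BJ)/def2-SVP in the gas phase. Beside it we write a -10.5 kcal/mol reaction energy in electronic energy between the separate, relaxed molecules of the two sides at B3LYP/def2-SVP//B3LYP-D3(BJ)/def2-SVP in the gas phase. The next line carries a -8.4 kcal/mol reaction energy in electronic energy between the separate, relaxed molecules of the two sides at B3LYP-D3(BJ)/6-31G(d)//B3LYP-D3(BJ)/def2-SVP in the gas phase. Below that we put a -4.1 kcal/mol reaction energy in electronic energy between the separate, relaxed molecules of the two sides at PBE0-D3(BJ)/def2-SVP//B3LYP-D3(BJ)/def2-SVP in the gas phase. The column closes with a -5.7 kcal/mol reaction energy in electronic energy between the separate, relaxed molecules of the two sides at M06-2X/6-311+G(d,p)//B3LYP-D3(BJ)/def2-SVP in the gas phase.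

Back to the barrier, and now we set each single point against the level of the geometry. For the dispersion term, at B3LYP-D3(BJ)/def2-SVP, in electronic energy, the D3(BJ) dispersion term moves the barrier, counted from the reactant at its lowest located minimum, by 0.3 kcal/mol, which counts as about the same. For the swapped basis set, going from B3LYP-D3(BJ)/def2-SVP to B3LYP-D3(BJ)/6-31G(d)//B3LYP-D3(BJ)/def2-SVP, in electronic energy in the gas phase, moves the barrier, counted from the reactant at its lowest located minimum, by 0.6 kcal/mol, which counts as about the same. With the second functional, going from B3LYP-D3(BJ)/def2-SVP to PBE0-D3(BJ)/def2-SVP//B3LYP-D3(BJ)/def2-SVP, in electronic energy in the gas phase, raises the barrier, counted from the reactant at its lowest located minimum, by 2.9 kcal/mol. And for the last single point on our board, going from B3LYP-D3(BJ)/def2-SVP to M06-2X/6-311+G(d,p)//B3LYP-D3(BJ)/def2-SVP, in electronic energy in the gas phase, raises the barrier, counted from the reactant at its lowest located minimum, by 2.6 kcal/mol.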